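Which bonds change in this step, and what does the calculation give for its barrier?

Start with the groups on the reacting atoms as drawn: `C[CH2:7][OH:1].C1COC(C[CH:5]=[O:9])O1>>C[CH:7]=[O:1].C1COC(C[CH2:5][OH:9])O1`.

The step drawn here, read from left to right, is an uncatalysed transfer of two hydrogens from an alcohol to a carbonyl group.

The alcohol is ethanol. Its C7 carries a methyl group, a hydrogen, the hydrogen H7 and the oxygen O1, and O1 bears H1. The other molecule is an aldehyde: C5 is double-bonded to O9 and carries one hydrogen and a methylene group. That methylene joins C5 to a five-membered ring of three carbons and two oxygens, at the ring carbon that stands between the two oxygens.

H7 passes from C7 to C5: H7-C7 breaks and H7-C5 forms. H1 passes from O1 to O9: O1-H1 breaks and H1-O9 forms. C7-O1 rises to a double bond, and C5-O9 drops to a single bond. C7 is now the carbonyl carbon of acetaldehyde, with its methyl group and its other hydrogen. C5 now bears two hydrogens, the former H7 among them, and the hydroxyl oxygen O9, which carries the former H1.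

The geometries are those optimised in the gas phase, and a solvent model enters by single-point energies on them; as its zero a barrier has the separated molecules; one level serves throughout, B3LYP-D3(BJ)/def2-SVP, and the energies are electronic.

For this step a barrier of 17.1 kcal/mol in the gas phase stands beside one of 18.8 kcal/mol in a conductor-like polarizable continuum model of toluene; the shift with the change of medium is +1.7 kcal/mol.

Taking the 249 counted steps of the class together, this change of medium moves the barrier by +1.4 kcal/mol in the median; +1.0 kcal/mol to +1.7 kcal/mol covers eight of ten steps; this step belongs to those counted and lies at the upper edge of that span.

As for a further step of this class, add 1.4 kcal/mol to its barrier in the gas phase to estimate the one in the conductor-like model of toluene; the margin that goes with the estimate is 0.4 kcal/mol, the span's greatest distance from the median; the margin is as wide as the shift scatters in the class and says nothing of a model's accuracy.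

With this step's own numbers the rule reads 17.1 kcal/mol plus 1.4 kcal/mol, or 18.5 kcal/mol; the calculation in the conductor-like model of toluene gives 18.8 kcal/mol; the gap, 0.3 kcal/mol, lies inside the margin; the barrier in the gas phase, left as it is, lies 1.7 kcal/mol from the value computed in the conductor-like model of toluene. On the same geometries the more reliable ωB97M-V/def2-TZVP gives this step a gas-phase barrier of 26.4 kcal/mol.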